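For the step `CO[C:3]1=[CH:7][CH:4]=[CH:8]C1.FC(F)C[CH:1]=[O:5]>>CO[C@:3]12C[C@H:8]([CH:4]=[CH:7]1)[O:5][C@@H:1]2CC(F)F`, how high is the barrier, how long are the two forming bonds at the transition state, and where does that transition state lie between the two ends of the path?

On seeing the structures the forecaster thought that the aldehyde carbonyl would act as the two-atom partner and that the ring would supply the four-atom fragment. As drawn, from left to right, this step is a hetero-Diels-Alder reaction of a diene with a heterodienophile. Partner A is `CO[C:3]1=[CH:7][CH:4]=[CH:8]C1`, which bears C3, C4, C7 and C8, and partner B is `[O:5]=[CH:1]CC(F)F`, which bears C1 and O5.

As drawn, C3 carries the methoxy group and C1 is the carbonyl carbon of the aldehyde. Two bonds form, C3-C1 and C8-O5. C1-O5 drops to a single bond, C3-C7 and C4-C8 drop to single bonds, and C7-C4 rises to a double bond.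

The forecaster judged a carbonyl to be a poor partner for this kind of step. It reasoned that the difluoroethyl group would help a little by pulling electron density from the carbonyl, and that the methoxy group would help by enriching the diene. The forecaster argued that the carbonyl carbon would land on the very carbon that carries the donor, and that the electronic matching would therefore be imperfect. The forecaster concluded that the barrier would sit above that of a well-matched pairing.

For the geometry, the forecaster reasoned that the carbonyl carbon would be the electrophilic site. C3-C1 should then be the more advanced forming bond, and C8-O5 should trail it. The forecaster thought that a carbon-oxygen bond would be shorter in the product, so that even a lagging one would appear at a moderate separation. The diene should be only partly flattened (a mistaken picture, since this ring starts flat and puckers as it reacts) and the carbonyl should stay largely intact, which would put the transition state in the central region.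

Now the calculation. As to energy, energies are given in electronic energy at ωB97M-V/def2-TZVP//B3LYP-D3(BJ)/def2-SVP in the gas phase and a barrier is counted from the separated molecules, unless something else is named. For the step as drawn the calculation arrives at a -10.4 kcal/mol reaction energy in electronic energy between the separate, relaxed molecules of the two sides at ωB97M-V/def2-TZVP//B3LYP-D3(BJ)/def2-SVP in the gas phase. Level after level on the same structures (the saddle point and the minima on both sides, from B3LYP-D3(BJ)/def2-SVP), the barrier in electronic energy above the separated molecules in the gas phase reads 17.5 kcal/mol at B3LYP-D3(BJ)/def2-SVP, 20.4 kcal/mol at M06-2X/6-311+G(d,p), 18.4 kcal/mol at M06-2X/6-31G(d), 20.2 kcal/mol at ωB97X-D/def2-SVP and 20.9 kcal/mol at ωB97M-V/def2-TZVP. The blind forecast of 26.0 kcal/mol for the barrier in electronic energy above the separated molecules at ωB97M-V/def2-TZVP//B3LYP-D3(BJ)/def2-SVP in the gas phase turned out 5.1 kcal/mol too high.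

The reacting atoms form a ring of six atoms at the transition state, in the endo arrangement. The saddle point carries a single imaginary frequency of 516i cm-1. Of the stretching of the two forming bonds in the imaginary mode, C3-C1 makes up 66%, and of the stretching of the two forming bonds in the imaginary mode, C8-O5 makes up 34%. Along the path the bonds change in one stage.

On the carbon-carbon bond, the optimised structure has a C3-C1 distance of 1.97 Å at the transition state. The forecast of 2.08 Å for C3-C1 turned out 0.11 Å too long, which counts as a hit. The carbon-oxygen bond comes in with a C8-O5 distance of 2.06 Å. The forecast of 2.15 Å for C8-O5 turned out 0.09 Å too long, which counts as a hit. For comparison, the finished bonds stand at a C3-C1 distance of 1.58 Å at the product end of the path and a C8-O5 distance of 1.46 Å.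

How far have the bonds come? By bond order is meant the Wiberg bond order in the IAO basis, by charge the IAO charge, at B3LYP-D3(BJ)/def2-SVP. The saddle point has C3-C1 with a bond order of 0.48 at the transition state and C8-O5 with a bond order of 0.35. Within the ring of partner A the calculation finds C7-C4 with a bond order of 1.48, C3-C7 with a bond order of 1.26 and C4-C8 with a bond order of 1.40. The carbonyl of partner B stands as C1-O5 with a bond order of 1.39. C3-C1 stands at 52% of its change in bond order, and C8-O5 stands at 38% of its change in bond order. On average the two forming bonds stand at 45% of their change in bond order. The blind forecast that the transition state would be central holds: the saddle point is central.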